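`Fc1ccc([C:8]#[N+:6][CH2-:5])cc1.FC(F)C[C:7]#[CH:9]>>Fc1ccc([C:8]2=[N:6][CH2:5][C:7](CC(F)F)=[CH:9]2)cc1`

`Fc1ccc([C:8]#[N+:6][CH2-:5])cc1.COC(=O)OC[C:7]#[CH:9]>>COC(=O)OC[C:7]1=[CH:9][C:8](c2ccc(F)cc2)=[N:6][CH2:5]1`

As drawn, from left to right, either reaction is a 1,3-dipolar cycloaddition of a nitrile ylide to an alkyne.

The nitrile ylide is common to both reactions. Its C8 carries a para-fluorophenyl ring and is triply bonded to N6, which bears a formal positive charge. N6 is also bonded to C5, a methylene carbon with a formal negative charge. The alkyne is terminal in both reactions: C9 carries a hydrogen atom, and C7 carries a methylene carbon. Two bonds form in each reaction, C8-C9 and C5-C7, and none breaks. Each product is a five-membered ring containing one nitrogen atom and two double bonds. Its ring atoms run in the sequence C5, N6, C8, C9, C7; the para-fluorophenyl ring stays on C8, C9 keeps its hydrogen atom, and C7 keeps its methylene carbon as the start of a side chain. One group differs between the reactions. In the difluoromethyl member, the methylene carbon on C7 bears a difluoromethyl group; in the methoxycarbonyloxy member, it bears a methoxycarbonyloxy group, attached through an oxygen atom. That methylene carbon stands next to C7, an atom that gains a bond. The varied group lies one atom beyond it, and no atom of the group gains or loses a bond.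

At 1.0 kcal/mol or less a gap counts as too close to call; the barriers are given in electronic energy, all of them at B3LYP-D3(BJ)/def2-SVP; no structure is optimised anew in the solvent model: the geometries are the gas-phase ones; for either member a barrier is the height above the separated molecules. In the gas phase, the difluoromethyl member has a barrier of 5.5 kcal/mol and the methoxycarbonyloxy member one of 3.2 kcal/mol; between the two lies a gap of 2.3 kcal/mol, the methoxycarbonyloxy member being the lower. For the difluoromethyl member the barrier in a conductor-like polarizable continuum model of toluene is 6.2 kcal/mol, for the methoxycarbonyloxy member it is 3.5 kcal/mol; between the two lies a gap of 2.7 kcal/mol, the methoxycarbonyloxy member being the lower. With the change of medium the difluoromethyl member's barrier moves by +0.7 kcal/mol and the methoxycarbonyloxy member's by +0.3 kcal/mol: the gap (the methoxycarbonyloxy member's barrier less the difluoromethyl member's) goes from -2.3 kcal/mol to -2.7 kcal/mol and so moves by 0.4 kcal/mol. Over 136 counted pairs, made of 153 reactions of this class, the same change of medium moves a barrier by 1.0 kcal/mol in the median and a pair's gap by 0.3 kcal/mol, sizes without sign; eight of ten gaps move by 0.5 kcal/mol or less; among the 99 pairs with a called gap in the gas phase the order is the same in the conductor-like model of toluene for 94, the other way round for none and too close to call for 5; this pair is among those counted. With a further pair of the class in view, the gap in the conductor-like model of toluene is usually found within 0.5 kcal/mol of the gap in the gas phase; the barriers themselves move at least twice as far: 1.0 kcal/mol in the median against 0.3 kcal/mol; what is counted is what the change of medium does to a pair's gap, not the error of the continuum model. Here the gap moves by 0.4 kcal/mol, which is within the allowance of 0.5 kcal/mol; and the order stands: the lower barrier is the methoxycarbonyloxy member's in the gas phase and in the conductor-like model of toluene.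

How often such an estimate holds was counted on some computed cases of the class; for further cases it may hold less often.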